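Notes to self on one step, read from the drawing: `COC(=O)C[C@@H](C)[CH:3]=[O+:6][BH3-:7]>>COC(=O)C[C@@H](C)[CH2:3][O:6][BH2:7]`.

On seeing the structures, the forecaster thought that the dative bond from O6 to B7 would leave C3 as a strongly polarized, electron-poor carbonyl carbon. It reasoned that B7 would bring hydridic hydrogens to that carbon.

The step drawn here, read from left to right, is a hydride shift from boron to carbon in the Lewis adduct of a borane and a carbonyl compound.

What the drawing itself gives: O6 is joined to C3 by a double bond and to B7 by a single bond, with a formal plus charge on O6 and a formal minus charge on B7. H7 is one of three hydrogens on B7. The carbon next to C3 bears a methyl group and a chain that ends in the ester group. Across the step H7-C3 forms, B7-H7 breaks and C3-O6 drops to a single bond.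

Back to the forecast. The forecaster judged that the methyl group and the ester chain would act mainly as weak donors. It argued that neither would change the nature of the step. The ester group was thought to be too remote to chelate the boron. The forecaster reasoned that the hydrogen would move from an electron-rich boron to an electron-poor carbon, and that this transfer should be electronically very favorable. From this the forecaster guessed one figure for the barrier above the adduct. The forecaster reasoned that a weak dative adduct would give way to a strong boron-oxygen single bond and a new carbon-hydrogen bond. Since the step should be strongly downhill, the boron-hydrogen bond should be stretched only modestly at the transition state, and the forming carbon-hydrogen bond should still be long. The forecaster concluded that the transition state would be central.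

Now the calculation, one item at a time. A convention for the energies: energies are given in electronic energy at ωB97M-V/def2-TZVP//B3LYP-D3(BJ)/def2-SVP in the gas phase, unless something else is named, and a barrier is counted from the minimum at the reactant end of the path.

How high is the climb out of the adduct? The calculation gives a barrier of 15.0 kcal/mol in electronic energy above the minimum at the reactant end of the path at ωB97M-V/def2-TZVP//B3LYP-D3(BJ)/def2-SVP in the gas phase. The blind forecast of 12.0 kcal/mol for the barrier in electronic energy above the minimum at the reactant end of the path at ωB97M-V/def2-TZVP//B3LYP-D3(BJ)/def2-SVP in the gas phase came out 3.0 kcal/mol too low.

The path runs in one stage, and the transition state on it has a single imaginary frequency of 280i cm-1. Of the stretching of the two forming and breaking bonds in the imaginary mode, H7-C3 makes up 99%.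

Now the two bonds around H7, in the geometry of the saddle point. The optimised structure has an H7-C3 distance of 2.01 Å at the transition state. The forecast of 1.45 Å for H7-C3 came out 0.56 Å too short. The path ends with an H7-C3 distance of 1.10 Å at the product end of the path.

For B7-H7 the calculation starts from a B7-H7 distance of 1.22 Å at the reactant end of the path and comes to a B7-H7 distance of 1.25 Å at the transition state. The forecast of 1.35 Å for B7-H7 came out 0.10 Å too long, which counts as a hit.

Another convention for what comes next: by bond order is meant the Wiberg bond order in the IAO basis, by charge the IAO charge, at B3LYP-D3(BJ)/def2-SVP.

Charges, atom by atom. The carbon carries a charge of 0.29 e on C3 at the reactant end of the path, then a charge of 0.32 e on C3 at the transition state. The boron carries a charge of -0.25 e on B7 at the reactant end of the path, then a charge of -0.19 e on B7 at the transition state. The migrating hydrogen carries a charge of -0.03 e on H7 at the reactant end of the path, then a charge of -0.02 e on H7 at the transition state.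

Bond orders next. The transition state shows an H7-C3 bond order of 0.09 and a B7-H7 bond order of 0.84. Around O6 the same structure has a C3-O6 bond order of 1.48 and a B7-O6 bond order of 0.57.

How far have the bonds come? H7-C3 has covered 7% of the way to its product bond order, and B7-H7 has covered 13% of the way to its product bond order. The two forming and breaking bonds have made 10% of their change in bond order on average, with a synchronicity of 0.69 at the transition state. The blind forecast that the transition state would be central does not hold: the transition state is early.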